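In the reaction `C[c:5]1[n:10][cH:2][cH:11][n:7][n:8]1.CC/[CH:9]=[CH:3]/[N+](=O)[O-]>>CC[C@H:9]1[C@:5]2(C)[N:10]=[CH:2][C@@H:11]([N:7]=[N:8]2)[C@@H:3]1[N+](=O)[O-]`, a methyl group sits on C5 of the ring partner, and C5 stands between the ring nitrogens N8 and N10. Across the ring lies C11, which bears a hydrogen and stands between C2 and N7. The ring has six members, three carbons and three nitrogens, with N7 and N8 bonded to each other. The second partner is an open chain whose carbon-carbon double bond joins C9 to C3. C9 carries an ethyl group and C3 carries the nitro group, and each of these two carbons keeps one hydrogen. The product shows how the partners connect. C5-C9 forms, so the carbon with the methyl group meets the carbon with the ethyl group. C11-C3 forms as well, so the nitro group ends up on the carbon next to C11. Both new bonds run from the chain to the ring, at atoms that lie across it from each other, and no atom leaves. C9-C3 drops to a single bond. Inside the ring, C5-N8, N7-C11, C5-N10 and C2-C11 each drop to a single bond, and N8-N7 and N10-C2 each rise to a double bond. C5 and C11 thereby become bridgeheads of a bicyclic product: three bridges of two atoms each link them, namely N10 and C2, N8 and N7, and C9 and C3. The methyl, ethyl and nitro groups all stay on the carbons that carried them. How high is the barrier to these changes?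

Energies are electronic, at B3LYP-D3(BJ)/def2-SVP; the barrier is counted from the complex of the two partners; each number in a solvent rests on single points at the gas-phase geometries and is set against the gas phase; 0.5 kcal/mol or less counts as about the same. For the step as drawn the calculation finds a barrier of 26.5 kcal/mol in the gas phase. With the conductor-like model, acetonitrile lowers the barrier by 0.1 kcal/mol; toluene leaves it unchanged to the tenth of a kcal/mol: both count as about the same as in the gas phase. With SMD, acetonitrile raises the barrier by 0.7 kcal/mol; toluene raises it by 1.1 kcal/mol. For toluene SMD leaves the barrier 1.1 kcal/mol above the conductor-like model's, the larger of the two gaps between the models. The charges are IAO charges. The labelled atoms are C5, N10, C2, C11, N7 and N8 of the ring and C9 and C3 of the chain; at them C5-C9 and C11-C3 form, C9-C3, C5-N8, N7-C11, C5-N10 and C2-C11 drop to single bonds, and N8-N7 and N10-C2 rise to double bonds. At the transition state the labelled atoms bear about as much charge, signs aside, as at the reactant end of the path. Take 100 steps computed alike whose labelled atoms bear about as much charge, signs aside, at the transition state: acetonitrile in the conductor-like model lowers the barrier in 51 of them, leaves it about the same in 33 and raises it in 16; this step is among the 33 with about the same barrier; in SMD acetonitrile raises this step's barrier.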